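I start with what is drawn. The first molecule is `CC(=O)[N-:5][N+:9](C)=[CH2:2]`. N5 carries a formal negative charge and sits next to an acetyl group. N9 carries a formal positive charge and a methyl group. C2 is a methylene end, double-bonded to N9. The second molecule is `C/[CH:7]=[CH:3]/[N+](=O)[O-]`. C7 bears a methyl group. C3 bears the nitro group. C7 and C3 are joined by a double bond.

Now the product, `CC(=O)[N:5]1[N:9](C)[CH2:2][C@@H:7](C)[C@@H:3]1[N+](=O)[O-]`. It holds a five-membered ring. I trace what changed. C2-C7 forms. N5-C3 forms. C2-N9 drops to a single bond. C7-C3 drops to a single bond. So the nitro-bearing carbon ends up on the acylated nitrogen, and the methyl-bearing carbon ends up on the methylene end. The transition state has the exo shape.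

How high is the barrier? And what do I mean by the barrier when one saddle point can be quoted in several ways? I fix a convention: energies are given in electronic energy at ωB97M-V/def2-TZVP//B3LYP-D3(BJ)/def2-SVP in the gas phase, unless something else is named, and a barrier is counted from the separated molecules.

In that convention the calculation finds a 9.3 kcal/mol barrier in electronic energy above the separated molecules at ωB97M-V/def2-TZVP//B3LYP-D3(BJ)/def2-SVP in the gas phase.

Now I go through the kinds of energy. Zero-point energy is the vibrational energy that a molecule keeps even in its lowest vibrational state. With it included I get a 10.9 kcal/mol barrier in electronic energy with zero-point energy above the separated molecules at ωB97M-V/def2-TZVP//B3LYP-D3(BJ)/def2-SVP in the gas phase. The thermal terms come next, and the same saddle point shows a 10.2 kcal/mol barrier in enthalpy above the separated molecules at ωB97M-V/def2-TZVP//B3LYP-D3(BJ)/def2-SVP in the gas phase. Then the free energy, which comes out as a 24.4 kcal/mol barrier in free energy (harmonic, 1 atm) above the separated molecules at ωB97M-V/def2-TZVP//B3LYP-D3(BJ)/def2-SVP in the gas phase. As for the size of that move, going from electronic energy to free energy (harmonic, 1 atm) at B3LYP-D3(BJ)/def2-SVP in the gas phase raises the barrier, counted from the separated molecules, by 15.1 kcal/mol. What if the low modes are treated otherwise? The computed value is then a 24.8 kcal/mol barrier in free energy (low modes after Grimme, 1 atm) above the separated molecules at ωB97M-V/def2-TZVP//B3LYP-D3(BJ)/def2-SVP in the gas phase. What if the standard state changes? With harmonic modes that gives a 22.5 kcal/mol barrier in free energy (harmonic, 1 M) above the separated molecules at ωB97M-V/def2-TZVP//B3LYP-D3(BJ)/def2-SVP in the gas phase. With both changes made I have a 22.9 kcal/mol barrier in free energy (low modes after Grimme, 1 M) above the separated molecules at ωB97M-V/def2-TZVP//B3LYP-D3(BJ)/def2-SVP in the gas phase.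

Now I go back to one kind of energy and vary the level. Side by side, on the geometries optimised at B3LYP-D3(BJ)/def2-SVP, the saddle point's and those of the minima on both sides, the barrier in electronic energy above the separated molecules in the gas phase comes to 1.4 kcal/mol at B3LYP-D3(BJ)/def2-SVP, 7.2 kcal/mol at B3LYP-D3(BJ)/def2-TZVP, 9.2 kcal/mol at M06-2X/def2-TZVP, 9.9 kcal/mol at ωB97X-D/def2-TZVP and 9.3 kcal/mol at ωB97M-V/def2-TZVP. I take the shifts against the geometry's own level one by one. In electronic energy in the gas phase, the change from B3LYP-D3(BJ)/def2-SVP to B3LYP-D3(BJ)/def2-TZVP//B3LYP-D3(BJ)/def2-SVP raises the barrier, counted from the separated molecules, by 5.9 kcal/mol. In electronic energy in the gas phase, the change from B3LYP-D3(BJ)/def2-SVP to M06-2X/def2-TZVP//B3LYP-D3(BJ)/def2-SVP raises the barrier, counted from the separated molecules, by 7.8 kcal/mol. In electronic energy in the gas phase, the change from B3LYP-D3(BJ)/def2-SVP to ωB97X-D/def2-TZVP//B3LYP-D3(BJ)/def2-SVP raises the barrier, counted from the separated molecules, by 8.5 kcal/mol.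

The medium is left. Going from the gas phase to a conductor-like polarizable continuum model of toluene at B3LYP-D3(BJ)/def2-SVP, in electronic energy, raises the barrier, counted from the separated molecules, by 1.3 kcal/mol. Going from the gas phase to a conductor-like polarizable continuum model of acetonitrile at B3LYP-D3(BJ)/def2-SVP, in electronic energy, raises the barrier, counted from the separated molecules, by 2.1 kcal/mol.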